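`C1CC12[CH:4]=[CH:9][CH:1]=[CH:3]2.C/[CH:7]=[CH:5]/[N+](=O)[O-]>>C[C@@H:7]1[C@@H:4]2C3(CC3)[C@@H:3]([CH:1]=[CH:9]2)[C@H:5]1[N+](=O)[O-]` and `C1CC12[CH:4]=[CH:9][CH:1]=[CH:3]2.C/[CH:7]=[CH:5]/C=O>>C[C@H:7]1[C@H:4]2C3(CC3)[C@H:3]([CH:1]=[CH:9]2)[C@@H:5]1C=O`.

The two reactions shown share their class: either one, taken from left to right as drawn, is a Diels-Alder reaction.

The single change between the two structures is the group on C5: the nitro member carries a nitro group on that atom, the formyl member a formyl group. In each reaction the left-hand side holds two molecules. One of them is common to both members: a five-membered carbon ring with the double bonds C4-C9 and C1-C3, whose fifth ring atom is also a member of a three-membered ring. The other is an alkene with the double bond C7-C5, bearing a methyl group on C7 and the changed group on C5. The right-hand side of each reaction holds a single tricyclic molecule. Its new bonds are C4-C7 and C3-C5, which close a six-membered ring of C3, C5, C7, C4, C9 and C1; the carbon shared with the three-membered ring now bridges C3 and C4 across that ring. C4-C9, C1-C3 and C7-C5 each drop to a single bond, and C9-C1 rises to a double bond. On both sides of each reaction the changed group stands directly on C5, an atom whose bonds change, and on the right-hand side C5 is bonded to C3.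

Lower means more negative or less positive, and a lower member is named only where the two differ by more than 1.0 kcal/mol; neither kind of energy has structures of its own: structures and harmonic frequencies are those of B3LYP-D3(BJ)/def2-SVP; one definition serves both members: right-hand side less left-hand side, taken between the separate, relaxed molecules of the two sides; the reaction energies compared come from the single level B3LYP-D3(BJ)/def2-SVP, for the gas phase; in the free energies the temperature is 298.15 K and each molecule is an ideal gas at 1 atm; both reactions join two molecules into one; the entropy lost with the free motion of two molecules enters only the free energy, with a plus sign.

The reaction energies in electronic energy are -24.7 kcal/mol (the nitro member) and -19.0 kcal/mol (the formyl member), so that the nitro member lies 5.7 kcal/mol lower.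

Taken in free energy, the reaction energy is -6.7 kcal/mol in the nitro member's case and -1.4 kcal/mol in the formyl member's: a difference of 5.3 kcal/mol, and the nitro member lies lower.

Run the formyl member's reaction forwards and the nitro member's backwards, on paper: the energy of that exchange is the formyl member's reaction energy less the nitro member's.

The nitro member's reaction energy shifts by +18.0 kcal/mol between electronic energy and free energy; the formyl member's shifts by +17.6 kcal/mol; with its sign, the difference is +5.7 kcal/mol before and +5.3 kcal/mol after the change, 0.4 kcal/mol apart.

In this class, where 3,577 pairs of 3,821 reactions are counted, a reaction energy shifts by 18.9 kcal/mol in the median, a difference by 0.4 kcal/mol (sizes only); eight in ten differences change by 0.8 kcal/mol at most; ranking is possible in electronic energy for 2,301 pairs: in free energy the ranking comes out the same in 2,071, opposite in none, too close to call in 230; that count includes this pair.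

Given a further pair from this class, take the difference in free energy to be its value in electronic energy: within 0.8 kcal/mol of that value eight times out of ten; the lower member stays the lower in 2,071 of 2,301 pairs that can be ranked; for a single reaction energy the median shift is 18.9 kcal/mol, two times the difference's 0.4 kcal/mol or more; the counts compare one setting with the other and give no verdict on the harmonic treatment.

This pair's own difference changes by 0.4 kcal/mol between the two settings, within the rule's 0.8 kcal/mol; in electronic energy as in free energy, the lower reaction energy belongs to the nitro member.

How often such an estimate holds was counted on some computed cases of the class; for further cases it may hold less often.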